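Look at what the forecaster had on the desk. It saw the structures, the bonds that change, the level, the medium and the question; it saw no number of the calculation, neither an energy nor a length. You start from the same place, with the step as drawn: `COc1cccc([C@@H:2]2[CH:5]=[CH:4][CH2:1][S@:8](=O)[O:3]2)c1>>COc1cccc(/[CH:2]=[CH:5]\[CH:4]=[CH2:1])c1.O=[S:8]=[O:3]`.

As drawn, from left to right, this step is a retro-hetero-Diels-Alder loss of sulfur dioxide from a sultine to a diene.

Read the left side with me. The ring has six members: O3, S8, C1, C4, C5 and C2, in that order. C2 carries the aryl group with its methoxy substituent, C1 is a methylene carbon, and S8 bears a second oxygen besides O3. C4 and C5 share the one carbon-carbon double bond of the ring.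

What changes as you read across to the right side? C1-S8 breaks and C2-O3 breaks, and the ring is gone. The four carbons remain as an open chain, with C2 at one end and C1 at the other. In the drawing C1-C4 rises to a double bond, C5-C2 rises to a double bond and C4-C5 drops to a single bond. O3-S8 rises to a double bond in the departing sulfur dioxide.

What can you reason from that with no computer at hand? The forecaster reasoned that steps of this type go under mild heating, and that the barrier should stay within reach of such heating. The forecaster thought the carbon-sulfur bond weak and easy to stretch. It reasoned that the carbon-oxygen bond at the benzylic C2 would stretch as well. From these thoughts it guessed a figure for the barrier and a length for each breaking bond. The forecaster argued that the new conjugation in the diene and the stability of sulfur dioxide should make the step strongly exothermic. The forecaster concluded from this and from moderate stretching that the transition state should be early.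

Now the calculation. The path runs in one stage.

How high is the climb? Keep one convention in mind: barriers are counted from the minimum at the reactant end of the path; unless something else is named they are given in electronic energy, in the gas phase, at ωB97M-V/def2-TZVP//B3LYP-D3(BJ)/def2-SVP. The path computed for this step runs through the exo saddle point. On the geometries optimised at B3LYP-D3(BJ)/def2-SVP, the saddle point's and those of the minima on both sides, the barrier in electronic energy above the minimum at the reactant end of the path in the gas phase comes to 18.1 kcal/mol at B3LYP-D3(BJ)/def2-SVP, 16.8 kcal/mol at B3LYP-D3(BJ)/6-31G(d), 23.6 kcal/mol at PBE0-D3(BJ)/def2-SVP, 24.3 kcal/mol at ωB97X-D/6-311+G(d,p) and 24.2 kcal/mol at ωB97M-V/def2-TZVP. The blind forecast of 23.0 kcal/mol for the barrier in electronic energy above the minimum at the reactant end of the path at ωB97M-V/def2-TZVP//B3LYP-D3(BJ)/def2-SVP in the gas phase came out 1.2 kcal/mol too low, which counts as a hit.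

Now the bonds themselves, and the sulfur end comes up next. The calculation begins with C1-S8 measuring 1.88 Å at the reactant end of the path. The optimised saddle point has C1-S8 measuring 2.24 Å at the transition state. The forecast of 2.40 Å for C1-S8 came out 0.16 Å too long.

And the oxygen end? The path opens with C2-O3 measuring 1.45 Å at the reactant end of the path, and the saddle point has C2-O3 measuring 2.01 Å at the transition state. As for the carbon-oxygen bond, the forecast of 2.10 Å for C2-O3 came out 0.09 Å too long, which counts as a hit.

Lengths are one way to look at this structure, and bonding is another. Bond orders are Wiberg bond orders in the IAO basis and charges are IAO charges, at B3LYP-D3(BJ)/def2-SVP. Around the four carbons you find a bond order of 1.36 for C1-C4 at the transition state, a bond order of 1.33 for C5-C2 and a bond order of 1.50 for C4-C5. On the sulfur side the saddle point shows a bond order of 1.10 for O3-S8. Now turn to the two bonds on their way out. The bond order of C1-S8 at the transition state, 0.45, is larger than that of C2-O3, 0.37.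

How far have they come? C1-S8 has made 49% of its change in bond order at the transition state, and C2-O3 has made 60% of its change in bond order. The two breaking bonds have made 54% of their change in bond order on average, alongside a synchronicity of 0.89 at the transition state.

Where does that leave the transition state on the path? The blind forecast that the transition state would be early does not hold: the transition state is central.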